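`C[C:3]1=[C:7](C(F)(F)F)[C:8](=[O:9])[C:5](=[O:6])[N:10]1C>>C/[C:3]([C:7](C(F)(F)F)=[C:8]=[O:9])=[N:10]\C.[C-:5]#[O+:6]`

`C[C:3]1=[C:7](Cl)[C:8](=O)[C:5](=[O:6])[N:10]1C>>C/[C:3]([C:7](Cl)=[C:8]=O)=[N:10]\C.[C-:5]#[O+:6]`

As drawn, from left to right, either reaction is a loss of carbon monoxide from a pyrrole-2,3-dione to an imidoylketene.

Same in both: the ring skeleton and the two bonds that break. Each reactant holds a five-membered ring with two carbonyl groups side by side. Going round the ring: N10, C3, C7, C8, C5, back to N10. N10 and C3 each carry a methyl group, C3 and C7 share the ring's carbon-carbon double bond, C8 is a ketone carbon, and C5, with O6 on it, is the amide carbonyl carbon bonded to N10. Two bonds break, N10-C5 and C5-C8, and no bond forms between atoms that were unbonded. Both broken bonds end at C5, and the ring opens. As drawn, N10-C3 rises to a double bond, C7-C3 drops to a single bond, C8-C7 rises to a double bond, and C5-O6 rises to a triple bond.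

The one change is the group on C7: a trifluoromethyl group in the trifluoromethyl member, a chlorine atom in the chloro member. C7 is in neither breaking bond; it sits next to C8, which gives up its bond to C5. C5 and O6 end up as carbon monoxide in both reactions. The other product is an open-chain imidoylketene, with the varied group still on C7, between the imine carbon C3 and the ketene carbon C8.

The barriers are given at B3LYP-D3(BJ)/def2-SVP, in the gas phase, all of them; which barrier is the lower is said only for gaps over 1.0 kcal/mol; each structure is optimised at B3LYP-D3(BJ)/def2-SVP, and the harmonic frequencies are computed on it at the same level; the two barriers have the same kind of zero: the reactant at its lowest located minimum; a free energy here means 298.15 K and an ideal gas at 1 atm for every molecule.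

In electronic energy the barrier is 48.4 kcal/mol for the trifluoromethyl member and 51.1 kcal/mol for the chloro member; the trifluoromethyl member's is the lower by 2.7 kcal/mol.

The barriers in free energy are 43.8 kcal/mol for the trifluoromethyl member and 45.7 kcal/mol for the chloro member: the trifluoromethyl member has the lower barrier, by 1.9 kcal/mol.

Going from electronic energy to free energy, the barrier of the trifluoromethyl member moves by -4.6 kcal/mol, that of the chloro member by -5.4 kcal/mol; the gap, the chloro member's barrier less the trifluoromethyl member's, goes from +2.7 kcal/mol to +1.9 kcal/mol: a move of 0.8 kcal/mol.

Taking the counted pairs of the class together, 218 pairs of 155 reactions, a gap moves by 0.3 kcal/mol in the median where a barrier moves by 4.6 kcal/mol (sizes alone), and by 0.7 kcal/mol or less in eight pairs of ten; where the gap is called in electronic energy, in 152 pairs, the order holds in free energy in 146, turns in none and is too close to call in 6; this pair is among those counted.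

With a further pair of the class in view, the estimate of the gap in free energy is the gap in electronic energy, to within 0.7 kcal/mol in eight cases of ten; the barriers themselves move at least twice as far: 4.6 kcal/mol in the median against 0.3 kcal/mol; the 0.7 kcal/mol comes from the spread of the gaps' moves and says nothing of the error of the harmonic treatment.

The gap of this pair moves by 0.8 kcal/mol, which lies beyond the 0.7 kcal/mol that covers eight cases of ten; the pair's order holds: the trifluoromethyl member has the lower barrier in electronic energy and in free energy.

How often such an estimate holds was counted on some computed cases of the class; for further cases it may hold less often.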